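`N#CC/[CH:8]=[CH:1]/[CH:3]=[CH:4]/CCCC[CH:6]=[CH2:7]`

This case repays a reading from the drawn structure outward. C8 carries a cyanomethyl group. C4 carries a chain of four methylene carbons whose far end is attached to C6. C6 and C7 make up a terminal vinyl group, with C7 as the methylene end. Between C8 and C4 lie C1 and C3, and the drawing puts double bonds at C1-C8 and C4-C3, joined through the single bond C3-C1. The reaction as drawn is `N#CC/[CH:8]=[CH:1]/[CH:3]=[CH:4]/CCCC[CH:6]=[CH2:7]>>N#CC[C@@H:8]1[CH2:7][C@H:6]2CCCC[C@@H:4]2[CH:3]=[CH:1]1`.

The step drawn here, read from left to right, is an intramolecular Diels-Alder reaction.

Two bonds form, C4-C6 and C8-C7. C3-C1 rises to a double bond, while C4-C3, C1-C8 and C6-C7 each drop to a single bond. The drawn product has two six-membered rings that share one bond, and the cyanomethyl group stays on one of them. At the saddle point of this path the ring fusion is trans.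

From these structures one would expect a path in one stage, with both new bonds growing through a single transition state and no intermediate. The forecaster reasoned that the chain should pull C4 and C6 toward each other, so C4-C6 should change ahead of C8-C7. The forecaster thought that the cyanomethyl group would activate only weakly through induction, and it judged the terminal alkene an ordinary partner. From these two points the forecaster inferred its estimate of the barrier. The forecaster pictured a central transition state with both new bonds long.

Unless something else is named, an energy here is an electronic energy at B3LYP-D3(BJ)/def2-SVP in the gas phase, and a barrier is counted from the minimum at the reactant end of the path. The bond orders are of Wiberg's kind, in the IAO basis.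

Where along the path does the transition state lie? The transition state lies at 46% of the stretch of the path in which the bonds change. For C4-C6 and C8-C7 at that point, 46% into the stretch of the path in which the bonds change, the electronic energy at B3LYP-D3(BJ)/def2-SVP in the gas phase stands at 16.3 kcal/mol above the minimum at the reactant end of the path; C4-C6 is 2.29 Å long (bond order 0.32), C8-C7 is 2.26 Å long (0.35). The blind forecast that the transition state would be central does not hold: judged by how far the bond changes have come, the transition state is early.

Now the height of that point. The climb to it comes to a barrier of 16.3 kcal/mol in electronic energy above the minimum at the reactant end of the path at B3LYP-D3(BJ)/def2-SVP in the gas phase. Right beside it stands a barrier of 22.4 kcal/mol in electronic energy above the minimum at the reactant end of the path at ωB97M-V/def2-TZVP//B3LYP-D3(BJ)/def2-SVP in the gas phase. The blind forecast of 28.0 kcal/mol for the barrier in electronic energy above the minimum at the reactant end of the path at B3LYP-D3(BJ)/def2-SVP in the gas phase was 11.7 kcal/mol too high.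

Do the two forming bonds change together or one after the other? At the transition state, C8-C7 and C4-C6 are about equally far along. C4-C6 is half changed at 56% of the stretch of the path in which the bonds change, and C8-C7 is half changed at 54% of that stretch. The blind forecast that C4-C6 would change before C8-C7 along the path stays open: the calculation does not settle it. As to the form of the path, the forecast that the path would run in one stage holds: along the path the bonds change in one stage.

Then the bonds to read again are C4-C6 and C8-C7: 97% into the stretch of the path in which the bonds change, the electronic energy at B3LYP-D3(BJ)/def2-SVP in the gas phase stands at 25.1 kcal/mol below the minimum at the reactant end of the path; C4-C6 is 1.72 Å long (bond order 0.91), C8-C7 is 1.70 Å long (0.94). At 97% of that stretch the path is not yet at its end: the energy there lies 20.5 kcal/mol above the minimum at the product end of the path. The calculation gives a reaction energy of -45.6 kcal/mol in electronic energy between the minima at the two ends of the path at B3LYP-D3(BJ)/def2-SVP in the gas phase.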